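The forecaster thought at once of the two unlike ends of the nitrogen chain. The step in question is `CC(=O)[N-:6]/[N+:1](C)=[N:2]/C.Cl[C:8]#[CH:5]>>CC(=O)[N:6]1[N:1](C)[N:2](C)[CH:5]=[C:8]1Cl`. The step drawn here, read from left to right, is a 1,3-dipolar cycloaddition of an azimine to an alkyne. Partner A is `C/[N:2]=[N+:1](\C)[N-:6]C(C)=O`, which bears N1, N2 and N6, and partner B is `[CH:5]#[C:8]Cl`, which bears C5 and C8. In the chain, N1 stands in the middle and carries a methyl group, N2 carries the other methyl group, and N6 carries the acetyl group. On the alkyne, C8 carries the chlorine and C5 carries hydrogen. Two bonds must form, N2-C5 and N6-C8, and they close a five-membered ring of N6, N1, N2, C5 and C8. As drawn, N2-N1 drops to a single bond, and the triple bond between C5 and C8 appears as a double bond in the ring.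

The forecaster reasoned that the amide-type nitrogen N6 would remain the electron-rich end of the dipole. It reasoned that N2 would be the electrophilic end. It reasoned that the chlorine would withdraw density from C8 and that a nucleophile should prefer that carbon. The forecaster expected N6 to reach for C8 in a more advanced way and N2 to follow onto C5. It expected N6-C8 to be clearly shorter than N2-C5 at the transition state. The forecaster judged azimines to be reactive dipoles. It assumed that the acetyl group would stabilise the reactant and that the methyl group on N2 would add cost as the ring closed. The forecaster concluded that the barrier would be set by the balance of these effects. The forecaster expected a strongly exothermic step, and it concluded that the transition state would be central.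

The calculation locates a saddle point with a single imaginary frequency of 357i cm-1, and the path runs in one stage. On the side of the methyl-bearing end of the chain, the optimised structure has N2-C5 measuring 2.11 Å at the transition state. The forecast of 2.40 Å for N2-C5 came out 0.29 Å too long. On the side of the chlorine-bearing carbon, the same structure has N6-C8 measuring 2.30 Å. The forecast of 2.15 Å for N6-C8 came out 0.15 Å too short, which counts as a hit. But the forecast that N6-C8 would lead and be clearly shorter than N2-C5 does not hold: N2-C5 is the shorter bond at the transition state. Once the ring has closed, the path ends with N2-C5 measuring 1.42 Å at the product end of the path and N6-C8 measuring 1.42 Å. The motion across the saddle point involves both new bonds: N2-C5 makes up 51% of the stretching of the two forming bonds in the imaginary mode, and N6-C8 makes up 49% of the stretching of the two forming bonds in the imaginary mode.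

The next question is how far the bonding has moved at the saddle point. For this, the bond orders are of Wiberg's kind, in the IAO basis and the charges are IAO charges, at B3LYP-D3(BJ)/def2-SVP. The new bonds stand at an N2-C5 bond order of 0.34 at the transition state and an N6-C8 bond order of 0.24. The bonds already present in the partners stand at an N2-N1 bond order of 1.37, an N1-N6 bond order of 1.26 and a C5-C8 bond order of 2.47. N2-C5 has made 31% of its change in bond order, and N6-C8 has made 23% of its change in bond order. The two forming bonds have made 27% of their change in bond order on average, with a synchronicity of 0.85 at the transition state. The blind forecast that the transition state would be central does not hold: this is an early transition state.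

Charge passes between the two partners: partner A has given up 0.07 e of charge at the transition state, and partner B has taken up 0.07 e of charge at the transition state. The frontier orbitals of the one partner are the HOMO of partner A at -6.1 eV at B3LYP-D3(BJ)/def2-SVP and the LUMO of partner A at -1.8 eV at B3LYP-D3(BJ)/def2-SVP. Those of the other are the HOMO of partner B at -7.5 eV at B3LYP-D3(BJ)/def2-SVP and the LUMO of partner B at 0.9 eV at B3LYP-D3(BJ)/def2-SVP. Across the pair, the gap from the HOMO of partner B to the LUMO of partner A at B3LYP-D3(BJ)/def2-SVP, 5.7 eV, is smaller than the gap from the HOMO of partner A to the LUMO of partner B at B3LYP-D3(BJ)/def2-SVP, 7.1 eV.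

Energies come next, and for them barriers are counted from the complex of the two partners; unless something else is named they are given in electronic energy, in the gas phase, at ωB97M-V/def2-TZVP//B3LYP-D3(BJ)/def2-SVP. Reaching the saddle point costs each partner energy: the electronic distortion energy of partner A at B3LYP-D3(BJ)/def2-SVP in the gas phase, 8.0 kcal/mol, is smaller than that of partner B, 12.1 kcal/mol. Once distorted, the partners meet with an electronic interaction energy of -13.1 kcal/mol between the two distorted partners at the transition state at B3LYP-D3(BJ)/def2-SVP in the gas phase. The whole path comes with a reaction energy in electronic energy between the minima at the two ends of the path at ωB97M-V/def2-TZVP//B3LYP-D3(BJ)/def2-SVP in the gas phase that comes to -56.6 kcal/mol. The height of the climb remains. Keeping the structures of the saddle point and of the minima on both sides as B3LYP-D3(BJ)/def2-SVP gave them, the barrier in electronic energy above the complex of the two partners in the gas phase is 17.4 kcal/mol at B3LYP-D3(BJ)/def2-SVP, 18.9 kcal/mol at B3LYP-D3(BJ)/def2-TZVP, 17.7 kcal/mol at PBE0-D3(BJ)/def2-TZVP, 22.2 kcal/mol at ωB97X-D/def2-TZVP and 19.9 kcal/mol at ωB97M-V/def2-TZVP. The blind forecast of 17.0 kcal/mol for the barrier in electronic energy above the complex of the two partners at ωB97M-V/def2-TZVP//B3LYP-D3(BJ)/def2-SVP in the gas phase came out 2.9 kcal/mol too low.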